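`C[C@@H]1[C@H](O)[CH2:10][O:11]1>>C[C@@H]1[C@H](O)[C-:10]=[O+:11]1.[H][H]` is the first reaction, and `C[N:2]([CH3:7])[CH2:6][N:8](C)C>>C[N:2]=[CH2:6].C[N:8](C)[CH3:7]` is the second reaction. Does the loss of a hydrogen molecule from the four-membered ring or the splitting of the diamine by a methyl transfer between its two nitrogens carry the higher barrier, and is it the same reaction in electronic energy and in free energy?

The reactant of the first reaction, `C[C@H]1[O:11][CH2:10][C@H]1O`, is an oxetane: a saturated ring of four atoms, three of them carbon and one of them oxygen, O11. One ring carbon bears a methyl group and is bonded to O11. Its neighbour on the other side bears a hydroxyl group. The fourth ring atom, C10, is a methylene carbon bonded to O11 and to the hydroxyl-bearing carbon, and its two hydrogens are H10a and H10b. The two substituted ring carbons are stereocentres. Four bonds change in this reaction. C10-H10a breaks and C10-H10b breaks. H10a-H10b forms, and the two hydrogens leave the ring as a hydrogen molecule, `[H][H]`. O11-C10 rises to a double bond. What stays behind is `C[C@H]1[O+:11]=[C-:10][C@H]1O`, again a ring of four atoms, with the same atoms in the same sequence. C10 now carries no hydrogen at all. The drawing gives it a formal negative charge and gives O11 a formal positive charge, and the molecule stays neutral overall. The methyl group, the hydroxyl group and both stereocentres come through with all their bonds in place. The reactant has eight hydrogens; the product ring has six, and the hydrogen molecule takes the other two. At the end there are two molecules where there was one, and a carbon-oxygen double bond stands inside the ring where the drawing of the reactant has a single bond. In the transition state of this step, three of the four named atoms, C10, H10a and H10b, form a ring, and O11-C10 lies outside it.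

The reactant of the second reaction, `C[N:2]([CH3:7])[CH2:6][N:8](C)C`, has no ring at all. It is a diamine: one methylene carbon, C6, links two nitrogens, N2 and N8, and each nitrogen carries two methyl groups. One of the two methyl groups on N2 is C7. As drawn, the molecule is alike at both ends, two dimethylamino groups on one methylene, and the labels alone tell N2 from N8. Four bonds change here too. C7-N2 breaks and C6-N8 breaks. C7-N8 forms, and the methyl group C7 has then moved from one nitrogen to the other. C6-N2 rises to a double bond. The products are `[CH2:6]=[N:2]C`, an imine in which N2 keeps its other methyl group and is double-bonded to C6, and `C[N:8](C)[CH3:7]`, trimethylamine, in which N8 bears its two original methyl groups and C7. Every atom of both products is drawn with no formal charge. C6 keeps both its hydrogens and C7 keeps its three; the fourteen hydrogens of the reactant end as five in the imine and nine in the amine. In the transition state N2, C6, N8 and C7 form a ring of four atoms, and all four changing bonds are edges of that ring.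

Side by side, the two drawings share a scheme. Each reaction has one bond that forms, two that break and one that rises to a double bond, and each of those double bonds joins a carbon to an oxygen or a nitrogen. In each, the new bond links one end of each bond that breaks. Each starts from one neutral molecule and ends as two. The two part where the breaking bonds sit. In the first reaction they meet at one atom, C10. In the second reaction they share no atom and lie on opposite edges of the ring of reacting atoms. The new bond of the first reaction joins two hydrogens; that of the second reaction joins a carbon and a nitrogen. The first reactant has six heavy atoms, and all six stay in one product, beside a partner that has none. The second reactant has seven heavy atoms, and they divide into a product of three and a product of four. Checked atom by atom along the changing bonds, one or more of the bonds that form or break in the first reaction end at a hydrogen atom, in the second reaction none does; both start from one molecule and end as more than one; the two are paired because their electronic barriers lie within 5.0 kcal/mol, their heavy atoms within three, they share no molecule and are not of one class.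

The level is ωB97M-V/def2-TZVP on geometries from B3LYP-D3(BJ)/def2-SVP in the gas phase throughout; each barrier is counted from the minimum at the reactant end of the path. Zero-point and thermal terms come from a frequency calculation at B3LYP-D3(BJ)/def2-SVP, at 298.15 K.

The barrier of the first reaction, kind by kind, in kcal/mol: 90.2 (electronic energy), 83.6 (with zero-point energy), 83.6 (enthalpy), 84.0 (free energy, harmonic, 1 atm), 83.8 (free energy, low modes after Grimme, 1 M). The barrier of the second reaction, kind by kind, in kcal/mol: 88.6 (electronic energy), 85.5 (with zero-point energy), 85.4 (enthalpy), 85.8 (free energy, harmonic, 1 atm), 85.6 (free energy, low modes after Grimme, 1 M).

Moving the standard state from 1 atm to 1 M leaves both free-energy barriers as they are: in each reaction one species goes in and one saddle point comes out. What is left of the last step once the standard state is set aside, -0.2 in the first reaction and -0.2 kcal/mol in the second, is the low modes' treatment after Grimme.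

In electronic energy the first reaction's barrier is the higher by 1.6 kcal/mol; in free energy (low modes after Grimme, 1 M) the second reaction's is, by 1.8 kcal/mol: the order has turned round. Zero-point energy gives -3.5, the step to enthalpy +0.1, the step to free energy 0.0 and the last step 0.0 kcal/mol to the first reaction's barrier less the second's: in sum -3.4 kcal/mol, from +1.6 kcal/mol in electronic energy to -1.8 kcal/mol in free energy (low modes after Grimme, 1 M); a plus raises the first reaction's barrier against the second's. The largest of the four parts is that of zero-point energy; among pairs of this kind (a hydrogen at the changing bonds in one reaction alone; both from one molecule to more than one) drawn as this one is, computed alike, in which one step leads at all, it is that step in 81 of every 100. Adding zero-point energy moves the first reaction's barrier by -6.6 and the second reaction's by -3.1 kcal/mol: the first reaction's step is the lower by 3.5 kcal/mol.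

C10-H10a sits on the ring methylene, the carbon that lies between O11 and the hydroxyl-bearing carbon. In the optimised structures, above 2,500 cm-1 the first reaction has eight modes in the reactant and six at the saddle point, the second fourteen and fourteen; in both the first count equals the number of bonds to hydrogen atoms; in the first reaction two bonds to hydrogen break, C10-H10a and C10-H10b, and two such modes are missing at the saddle point; in the second reaction none breaks and none is missing. Both reactants carry hydrogen on every carbon, and beside the stretches of those bonds stands everything else: the first reaction's zero-point step has -8.7 from the modes above 2,500 cm-1 and +2.1 kcal/mol from all other modes together, the second's +0.3 and -3.4 kcal/mol: the part of the modes above 2,500 cm-1 is the lower in the first reaction, by 9.0 kcal/mol. The four-membered ring that sheds a hydrogen molecule stands here beside a diamine that hands on a methyl group: in this pair, as in 82 of 100 of its kind, the lower zero-point step is that of the reaction with a hydrogen among the atoms whose bonds form or break; here every pair of the kind is counted, whichever step leads, and only the two zero-point steps are compared. The modes above 2,500 cm-1 are the stretches of the bonds to hydrogen; in the first reaction the two bonds to hydrogen that break have no such stretch at the saddle point, and these stretches' zero-point energy comes off the barrier; the modes above 2,500 cm-1 put 9.0 kcal/mol between the two zero-point steps, and all other modes together take back 5.5 kcal/mol of it.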